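Reading the drawing of the reactant, `COC[C:1]1=[CH:9][C@@H:4](C)[N:5]=[N:2][CH2:7]1`, group by group. C1 carries a methoxymethyl group, attached through its methylene carbon, and C1 is also joined by a double bond to C9. C9 carries one hydrogen and no other group. C4, next to C9, carries a methyl group and one hydrogen, and it is the stereogenic centre of the molecule. C7 is a plain ring methylene attached to C1. The nitrogens N2 and N5 carry no groups: N5 is attached to C4, N2 to C7, and the two are joined to each other by a double bond.

Walking round the whole ring gives six members, four carbons and two nitrogens, with one carbon-carbon double bond and one nitrogen-nitrogen double bond.

In this step, C4-N5 breaks and C7-N2 breaks, so the nitrogen pair is cut out of the ring. N2-N5 rises to a triple bond, and the pair leaves as dinitrogen, `N#N`. On the carbon side, C4-C9 rises to a double bond, C1-C7 rises to a double bond, and C9-C1 drops to a single bond.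

What remains is the open-chain diene `[CH2:7]=[C:1](/[CH:9]=[CH:4]/C)COC`, its four-carbon backbone running C7, C1, C9, C4. The methoxymethyl group stays on C1, which is now an inner carbon of the diene, joined to the terminal methylene C7. The methyl group stays on C4, which now carries one hydrogen and is a double-bond carbon, no longer a stereogenic centre. The double bond between C4 and C9 is drawn in the (E) form.

As drawn, this reaction is a retro-Diels-Alder loss of dinitrogen from a 3,6-dihydropyridazine to a diene; a card of that class is counted over 36 such reactions that we have computed ourselves, each with a path that joins its two ends; all of them are computed here along the path that forms the new stereogenic double bond in the (E) form, start from a 3,6-dihydropyridazine with groups beside nitrogen and on the double bond, and vary in the group on a double-bond carbon of 3,6-dihydropyridazine, with a fixed methyl group on the saturated ring carbon on the far side of the double bond. A barrier counts from the minimum at the reactant end of the path; all energies are electronic, at ωB97M-V/def2-TZVP//B3LYP-D3(BJ)/def2-SVP in the gas phase. Eight of ten barriers of the card lie between 11.6 kcal/mol and 12.9 kcal/mol; the median is 12.3 kcal/mol. How far such an estimate carries, the members show: left out in turn and given the median of the others, they are missed by 0.5 kcal/mol on the mean; for 97% of them the estimate lies within two kcal/mol. For this reaction the estimate, the median of the other members, is 12.3 kcal/mol. The calculation gives a barrier of 11.8 kcal/mol. This barrier lies inside the span in which eight of ten of the card's barriers lie. At 0.5 kcal/mol too high, the estimate's miss is about as large as the card's mean error of 0.5 kcal/mol. At the saddle point, for C4-N5 the card's middle eight tenths run from 1.84 Å to 1.90 Å, the card's estimate is 1.88 Å, the calculated length 1.83 Å; for C7-N2 the card's middle eight tenths run from 1.74 Å to 1.81 Å, the card's estimate is 1.77 Å, the calculated length 1.81 Å. The saddle point is early, judged by how far the bond changes have come.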